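Let me read the structures. In `C[C:2](=[C:4]=O)C(C)C`, C2 carries a methyl group and an isopropyl group, and a chain of two double bonds runs from C2 through C4 to an oxygen. C4 carries nothing else. In `CCC[CH:6]=[O:1]`, C6 carries a propyl group and a hydrogen, and it is double-bonded to O1.

Now the connections in `CCC[C@H:6]1[O:1][C:4](=O)[C@:2]1(C)C(C)C`. C2-C6 is a new bond. C4-O1 is a new bond. So two bonds form, and C2, C4, O1 and C6 make a four-membered ring. C2-C4 drops to a single bond. C6-O1 drops to a single bond. The oxygen on C4 stays outside the ring as a carbonyl oxygen.

I fix the geometry now. The saddle point and the minima on both sides were optimised at B3LYP-D3(BJ)/def2-SVP. Every other level here is a single point on those structures. That leaves me two questions. How high is the barrier at the geometry's own level? How far does the number differ at each other level, and in which direction?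

Barriers are counted from the separated molecules; unless something else is named they are given in electronic energy, in the gas phase, at B3LYP-D3(BJ)/def2-SVP. For this step, the calculation gives a 21.4 kcal/mol barrier in electronic energy above the separated molecules at B3LYP-D3(BJ)/def2-SVP in the gas phase. For the whole reaction, I write down a -34.4 kcal/mol reaction energy in electronic energy between the separate, relaxed molecules of the two sides at B3LYP-D3(BJ)/def2-SVP in the gas phase.

I take the levels one by one, beginning with those of the same name. What does B3LYP-D3(BJ)/6-31G(d) give? I note a 20.0 kcal/mol barrier in electronic energy above the separated molecules at B3LYP-D3(BJ)/6-31G(d)//B3LYP-D3(BJ)/def2-SVP in the gas phase. Beside it stands a -34.7 kcal/mol reaction energy in electronic energy between the separate, relaxed molecules of the two sides at B3LYP-D3(BJ)/6-31G(d)//B3LYP-D3(BJ)/def2-SVP in the gas phase. Now the shift: going from B3LYP-D3(BJ)/def2-SVP to B3LYP-D3(BJ)/6-31G(d)//B3LYP-D3(BJ)/def2-SVP, in electronic energy in the gas phase, lowers the barrier, counted from the separated molecules, by 1.4 kcal/mol.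

What about B3LYP-D3(BJ)/def2-TZVP? Here I get a 24.6 kcal/mol barrier in electronic energy above the separated molecules at B3LYP-D3(BJ)/def2-TZVP//B3LYP-D3(BJ)/def2-SVP in the gas phase. The reaction comes out as a -28.1 kcal/mol reaction energy in electronic energy between the separate, relaxed molecules of the two sides at B3LYP-D3(BJ)/def2-TZVP//B3LYP-D3(BJ)/def2-SVP in the gas phase. I record the shift too: going from B3LYP-D3(BJ)/def2-SVP to B3LYP-D3(BJ)/def2-TZVP//B3LYP-D3(BJ)/def2-SVP, in electronic energy in the gas phase, raises the barrier, counted from the separated molecules, by 3.2 kcal/mol.

That finishes one name. I move on to the other, and again I take its basis sets in turn. What does M06-2X/6-31G(d) give? The calculation has a 22.8 kcal/mol barrier in electronic energy above the separated molecules at M06-2X/6-31G(d)//B3LYP-D3(BJ)/def2-SVP in the gas phase. For the reaction, I write a -39.2 kcal/mol reaction energy in electronic energy between the separate, relaxed molecules of the two sides at M06-2X/6-31G(d)//B3LYP-D3(BJ)/def2-SVP in the gas phase. Against the geometry's own level, going from B3LYP-D3(BJ)/def2-SVP to M06-2X/6-31G(d)//B3LYP-D3(BJ)/def2-SVP, in electronic energy in the gas phase, raises the barrier, counted from the separated molecules, by 1.5 kcal/mol.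

One level remains. The saddle point stands at a 25.6 kcal/mol barrier in electronic energy above the separated molecules at M06-2X/6-311+G(d,p)//B3LYP-D3(BJ)/def2-SVP in the gas phase. The reaction has a -34.4 kcal/mol reaction energy in electronic energy between the separate, relaxed molecules of the two sides at M06-2X/6-311+G(d,p)//B3LYP-D3(BJ)/def2-SVP in the gas phase. The last entry is the shift: going from B3LYP-D3(BJ)/def2-SVP to M06-2X/6-311+G(d,p)//B3LYP-D3(BJ)/def2-SVP, in electronic energy in the gas phase, raises the barrier, counted from the separated molecules, by 4.2 kcal/mol.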